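`CC(C)(C)[S@@:7](=[O:3])[S:4][CH:5]1CCCC1`

Start with the drawing. S7 carries a tert-butyl group and a doubly bonded O3, and it is tied through S4 to C5. C5 is a carbon of a five-membered carbon ring and also bears H5.

As drawn: `CC(C)(C)[S@@:7](=[O:3])[S:4][CH:5]1CCCC1>>CC(C)(C)[S:7][OH:3].C1CC[C:5](=[S:4])C1`.

As drawn, from left to right, this step is a syn elimination of a thiosulfinate over five centres, giving a thiocarbonyl compound and a sulfenic acid.

Reading the two sides against each other: H5-C5 breaks, H5-O3 forms and S4-S7 breaks, while C5-S4 rises to a double bond and S7-O3 drops to a single bond. The reacting atoms form a ring of five atoms at the transition state.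

What should this cost? The forecaster judged the sulfur-sulfur bond intrinsically weak. The forecaster reasoned that this weakness would help the barrier. The forecaster expected a weak pi bond in the new carbon-sulfur double bond and a single sulfur-oxygen bond in place of a strong sulfinyl bond. It reasoned that the new oxygen-hydrogen bond would offset the lost carbon-hydrogen bond, but that the sulfinyl loss would stay uncovered. The forecaster concluded that the step would be clearly uphill. It expected the barrier to lie above the reaction energy, with the partial bonding of the cyclic transition state as the added cost.

For what follows, the level is ωB97M-V/def2-TZVP//B3LYP-D3(BJ)/def2-SVP in the gas phase, the energies are given in electronic energy and a barrier is counted from the reactant at its lowest located minimum, unless something else is named.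

The calculation finds a barrier of 27.5 kcal/mol at ωB97M-V/def2-TZVP//B3LYP-D3(BJ)/def2-SVP in the gas phase, in electronic energy, above the reactant at its lowest located minimum.

The blind forecast of 27.0 kcal/mol for the barrier in electronic energy above the reactant at its lowest located minimum at ωB97M-V/def2-TZVP//B3LYP-D3(BJ)/def2-SVP in the gas phase was 0.5 kcal/mol too low, which counts as a hit.

Now the ladder of energy kinds. Its next rung is a barrier of 23.7 kcal/mol at ωB97M-V/def2-TZVP//B3LYP-D3(BJ)/def2-SVP in the gas phase, in electronic energy with zero-point energy, above the reactant at its lowest located minimum. Then comes a barrier of 23.5 kcal/mol at ωB97M-V/def2-TZVP//B3LYP-D3(BJ)/def2-SVP in the gas phase, in enthalpy, above the reactant at its lowest located minimum.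

The free energy of activation is the free-energy gap between the saddle point and the reactant, the quantity that goes into the rate constant of a step.

Here the ladder reaches a barrier of 24.0 kcal/mol at ωB97M-V/def2-TZVP//B3LYP-D3(BJ)/def2-SVP in the gas phase, in free energy (harmonic, 1 atm), above the reactant at its lowest located minimum. Changing how the low modes are handled gives a barrier of 23.9 kcal/mol at ωB97M-V/def2-TZVP//B3LYP-D3(BJ)/def2-SVP in the gas phase, in free energy (low modes after Grimme, 1 atm), above the reactant at its lowest located minimum. Moving that one to the other standard state gives a barrier of 23.9 kcal/mol at ωB97M-V/def2-TZVP//B3LYP-D3(BJ)/def2-SVP in the gas phase, in free energy (low modes after Grimme, 1 M), above the reactant at its lowest located minimum. Its harmonic partner stands at a barrier of 24.0 kcal/mol at ωB97M-V/def2-TZVP//B3LYP-D3(BJ)/def2-SVP in the gas phase, in free energy (harmonic, 1 M), above the reactant at its lowest located minimum.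

Next question: where does the count start? A second zero is on offer, and from it the climb is a barrier of 26.7 kcal/mol at ωB97M-V/def2-TZVP//B3LYP-D3(BJ)/def2-SVP in the gas phase, in electronic energy, above the minimum at the reactant end of the path.

Last, where the step leads.

The path closes with a reaction energy of 10.3 kcal/mol at ωB97M-V/def2-TZVP//B3LYP-D3(BJ)/def2-SVP in the gas phase, in electronic energy, between the minima at the two ends of the path.

The same path also shows a reaction energy of 3.6 kcal/mol at B3LYP-D3(BJ)/def2-SVP in the gas phase, in electronic energy, between the minima at the two ends of the path.

The step also has a reaction energy of 15.2 kcal/mol at ωB97M-V/def2-TZVP//B3LYP-D3(BJ)/def2-SVP in the gas phase, in electronic energy, between the separate, relaxed molecules of the two sides.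

The blind forecast of 15.0 kcal/mol for the reaction energy in electronic energy between the separate, relaxed molecules of the two sides at ωB97M-V/def2-TZVP//B3LYP-D3(BJ)/def2-SVP in the gas phase was 0.2 kcal/mol too low, which counts as a hit.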